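Reading the drawing, `O=[N+]([O-])c1cccc(-[c:7]2[n:9][n:11][cH:5][n:3][n:8]2)c1.C[C:6]#[CH:10]>>C[C:6]1=[CH:10][C@:7]2(c3cccc([N+](=O)[O-])c3)[N:9]=[N:11][C@H:5]1[N:3]=[N:8]2`, for the groups at the reacting atoms: C7 carries an aryl ring, C5 a hydrogen, C10 a hydrogen and C6 a methyl group. As drawn, from left to right, this step is a Diels-Alder reaction of an azine with an alkyne. The left side has two molecules. One is a tetrazine, a six-membered ring of four nitrogens and two carbons, with C7 and C5 across the ring from each other and the nitrogens paired as N9 with N11 and N8 with N3. The aryl ring on C7 is a phenyl ring with a nitro group meta to its link to the tetrazine. The other molecule is propyne, with C6 and C10 joined by a triple bond. The right side is one bicyclic molecule, in which C7 and C5 are the bridgeheads and three bridges of two atoms each join them: N8 and N3, N9 and N11, C10 and C6. Two bonds form, C7-C10 and C5-C6. C7-C10 joins the aryl-bearing carbon to the alkyne carbon with the hydrogen. C5-C6 joins the ring carbon with the hydrogen to the alkyne carbon with the methyl group. No bond breaks as drawn. C10-C6 is a double bond in the product. C7-N8, C7-N9, N3-C5 and N11-C5 each drop to a single bond. N8-N3 and N9-N11 each rise to a double bond. C7 has four neighbours on the right side: N8, N9, C10 and the aryl ring. C5 has N3, N11, C6 and its hydrogen. All energies are electronic energies in the gas phase; both levels are run on one set of geometries, from B3LYP-D3(BJ)/def2-SVP; reaction energies are differences between the separate, relaxed molecules of the two sides. The reaction energy of this step is -27.4 kcal/mol at B3LYP/def2-SVP, -35.6 kcal/mol at B3LYP-D3(BJ)/def2-SVP: the reaction energy shifts by -8.2 kcal/mol. In this class, with 182 steps counted, the median shift is -8.8 kcal/mol, with eight of ten between -11.0 kcal/mol and -6.9 kcal/mol; this step, one of those counted, lies inside that span. Given a further step of the class, its reaction energy at B3LYP/def2-SVP less 8.8 kcal/mol stands for the one at B3LYP-D3(BJ)/def2-SVP, give or take 2.2 kcal/mol, that span's farthest reach from its median; such a margin covers the move from one level to the other and says nothing of the error left at the second. On this step: -27.4 kcal/mol less 8.8 kcal/mol gives -36.2 kcal/mol; the value computed at B3LYP-D3(BJ)/def2-SVP is -35.6 kcal/mol, 0.6 kcal/mol away, inside the margin; the rule aside, 8.2 kcal/mol separates the value at B3LYP/def2-SVP from the value at B3LYP-D3(BJ)/def2-SVP.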